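Notes to self, groups first, straight off the drawing. `F/[CH:3]=[CH:6]/[CH:9]=[CH2:4].O=C/[CH:5]=[CH:2]/c1ccco1>>O=C[C@H:5]1[CH2:4][CH:9]=[CH:6][C@@H:3](F)[C@@H:2]1c1ccco1` The diene is a chain of four carbons, C3, C6, C9 and C4, and its fluorine sits directly on the end carbon C3. The other end, C4, is a bare methylene. The inner carbons C6 and C9 carry one hydrogen each. The partner is an unsaturated aldehyde with its alkene carbons at C5 and C2, drawn trans. C5 bears the formyl group, and C2 bears a furan ring, joined through the ring carbon next to the furan oxygen. The transition state is the endo one, with formyl as the reference group, and it is s-cis at the carbonyl on C5. The ends of the diene bond to the alkene carbons: C4-C5 forms and C3-C2 forms. C4-C9 and C6-C3 each drop to a single bond, C9-C6 rises to a double bond, and C5-C2 drops to a single bond. The product has a new six-membered carbon ring, in which C3 bears the fluorine, C2 the furan ring and C5 the formyl group. Of this reaction's class 38 reactions are computed by us and summarised on a card (the numbers of one class's reactions, counted together); each is, as drawn, a Diels-Alder reaction; they all pair a 1-substituted open-chain diene with an (E)-1,2-disubstituted alkene; for each the path counted is the one that puts the dienophile's carbonyl, cyano or nitro group on its double bond endo (under the diene, towards its two inner carbons) and places the carbon that bears it 1,3 to the diene's substituted carbon on the new ring; each holds 12 to 16 non-hydrogen atoms in all. All energies here are electronic, at ωB97M-V/def2-TZVP//B3LYP-D3(BJ)/def2-SVP in the gas phase, and a barrier is measured from the separated molecules. The barriers on the card centre on a median of 18.3 kcal/mol and, for eight of ten, stay between 15.3 kcal/mol and 22.7 kcal/mol. As an estimate for a member left out, the median of the others has a mean absolute error of 2.2 kcal/mol; for 53% of the members it lies within two kcal/mol. The estimate for this reaction is 18.4 kcal/mol: the median of the members beside it. This reaction's barrier from the calculation itself is 18.2 kcal/mol. The range of eight in ten of the card's barriers has this one inside it. The estimate is 0.2 kcal/mol too high; this miss is smaller than the card's mean error, 2.2 kcal/mol. Of the two forming bonds the card counts, in each reaction, the shorter and the longer; at the saddle point, for the shorter forming bond (C3-C2 here) the card's middle eight tenths run from 2.13 Å to 2.23 Å, the card's estimate is 2.20 Å, the calculated length 2.20 Å; for the longer forming bond (C4-C5 here) the card's middle eight tenths run from 2.23 Å to 2.36 Å, the card's estimate is 2.30 Å, the calculated length 2.23 Å.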